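In the reaction as drawn, `F[C:1]F.COC(=O)[C:2]1=[CH:4]CCC1=O>>COC(=O)[C@@:2]12C(=O)CC[C@@H:4]1[C:1]2(F)F`, C1 bears two fluorine atoms, C2 bears a methyl ester group and is bonded directly to a ring ketone carbon, and C4 bears one hydrogen and is bonded to a ring methylene carbon. As drawn, from left to right, this step is an addition of a singlet carbene to an alkene (cyclopropanation). The left side holds two molecules. The first, `F[C:1]F`, is difluorocarbene: the lone carbon C1 with its two fluorine atoms. The second, `COC(=O)[C:2]1=[CH:4]CCC1=O`, is a five-membered carbon ring in which C2 and C4 are joined by a double bond; the other three ring atoms are the ketone carbon and two methylene carbons. The right side holds one molecule, `COC(=O)[C@@:2]12C(=O)CC[C@@H:4]1[C:1]2(F)F`. Two bonds form, C1-C2 and C1-C4, and they close a three-membered ring of C1, C2 and C4. This new ring shares the C2-C4 edge with the five-membered ring, giving a fused bicycle. The drawing shows no bond that breaks, and C2-C4 drops to a single bond. On the product side, C2 has four carbon neighbours, while C4 has three carbon neighbours and one hydrogen. The product is drawn with a defined configuration at both C2 and C4. The energies are electronic, in the gas phase; reaction energies are differences between the separate, relaxed molecules of the two sides; both levels are run on one set of geometries, from B3LYP-D3(BJ)/def2-SVP. From B3LYP-D3(BJ)/def2-SVP to ωB97M-V/def2-TZVP this step's reaction energy goes from -49.8 kcal/mol to -44.7 kcal/mol; the shift is +5.1 kcal/mol. Over 134 counted steps of this class, the shift has its median at +5.1 kcal/mol; +3.1 kcal/mol to +5.7 kcal/mol holds eight of ten; this step is among those counted and lies inside that span. For a further step in this class, the estimate of the reaction energy at ωB97M-V/def2-TZVP is the value at B3LYP-D3(BJ)/def2-SVP plus 5.1 kcal/mol, allowing 2.0 kcal/mol, that span's farthest reach from its median; the margin is on the shift between the two levels alone, not on how accurate either level is. Worked on this step, -49.8 kcal/mol plus 5.1 kcal/mol makes -44.7 kcal/mol: the value at ωB97M-V/def2-TZVP, to the tenth.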